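In `COC(=O)C[NH2+:8][BH3-:4]`, boron B4 is bonded to nitrogen N8; B4 carries the hydrogen H4, and N8 carries the hydrogen H8 and a methylene group that leads on to the methyl ester. The aldehyde `CCC[CH:9]=[O:5]` has a propyl group on its carbonyl carbon C9, and the aldehyde `c1coc([CH:9]=[O:5])n1` has an oxazol-2-yl ring on that same atom. In the ring, the carbon joined to C9 lies between the ring oxygen and the ring nitrogen. The reaction as drawn for the propyl member is `COC(=O)C[NH2+:8][BH3-:4].CCC[CH:9]=[O:5]>>COC(=O)C[NH:8][BH2:4].CCC[CH2:9][OH:5]`: H4 passes from B4 to C9, and H8 passes from N8 to O5. H8-O5 and H4-C9 form, while H8-N8 and B4-H4 break. The one change therefore stands directly on C9, an atom that gains a bond, and next to O5, which gains one as well.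

The forecaster reasoned that a propyl chain would push density toward the carbonyl and make C9 less eager for hydride. It reasoned that the oxazol-2-yl ring would withdraw density from C9 and would take incoming negative charge into the ring by conjugation. The forecaster expected the oxazol-2-yl member to have the lower barrier, and it guessed a size for the gap between the two.

What follows is electronic energy at ωB97M-V/def2-TZVP on geometries from B3LYP-D3(BJ)/def2-SVP in the gas phase, with each barrier counted from the separated molecules, wherever nothing else is named. The blind forecast that the oxazol-2-yl member would have the lower barrier holds: the barrier in electronic energy above the separated molecules at ωB97M-V/def2-TZVP//B3LYP-D3(BJ)/def2-SVP in the gas phase for the propyl member, 6.0 kcal/mol, is higher than that for the oxazol-2-yl member, 4.7 kcal/mol. From the propyl member to the oxazol-2-yl member, the barrier in electronic energy above the separated molecules at ωB97M-V/def2-TZVP//B3LYP-D3(BJ)/def2-SVP in the gas phase of the oxazol-2-yl member lies 1.3 kcal/mol below that of the propyl member. On the size of that gap, the blind forecast of 4.0 kcal/mol for the gap by which the oxazol-2-yl member would lie below the other, both barriers taken in electronic energy above the separated molecules at ωB97M-V/def2-TZVP//B3LYP-D3(BJ)/def2-SVP in the gas phase, came out 2.7 kcal/mol too large.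

The place to look next is each member's transition state. By bond order is meant the Wiberg bond order in the IAO basis, by charge the IAO charge, at B3LYP-D3(BJ)/def2-SVP. The carbonyl unit that bears the group comes up for inspection here. At C9, the charge on C9 at the transition state of the oxazol-2-yl member, 0.15 e, is more negative than that at the transition state of the propyl member, 0.18 e. At its partner O5, the charge on O5 at the transition state of the oxazol-2-yl member, -0.52 e, is more positive than that at the transition state of the propyl member, -0.55 e. Turning to the bond that forms at O5, H8-O5 at the transition state of the oxazol-2-yl member, 1.37 Å, is longer than that bond at the transition state of the propyl member, 1.33 Å. For the remaining reacting bonds and atoms, the two members are about the same in the H4-C9 distance, the H8-N8 distance, the B4-H4 distance, the charge on H8, the charge on N8, the charge on B4 and the charge on H4, all at the transition state. The propyl member has lengths of 1.33 Å for H8-O5 and 1.39 Å for H4-C9 and 1.16 Å for H8-N8 and 1.37 Å for B4-H4 at the transition state of the propyl member. The oxazol-2-yl member has lengths of 1.37 Å for H8-O5 and 1.39 Å for H4-C9 and 1.14 Å for H8-N8 and 1.39 Å for B4-H4 at the transition state of the oxazol-2-yl member.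

How the bonds stand against one another is a question for each member in turn. B4-H4 and H4-C9 are about equally far along at the transition state of the propyl member, and at the transition state of the propyl member, H8-N8 is less advanced than B4-H4. B4-H4 and H4-C9 are about equally far along at the transition state of the oxazol-2-yl member, and at the transition state of the oxazol-2-yl member, H8-N8 is less advanced than B4-H4. At the transition state of the oxazol-2-yl member, B4-H4 is further along than H8-O5, and at the transition state of the oxazol-2-yl member, H8-N8 is less advanced than H4-C9. At the transition state of the oxazol-2-yl member, H8-O5 and H8-N8 are about equally far along. The transition state is early in both members.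

Each step ends in `BNCC(=O)OC` and an alcohol, and the reaction energy in electronic energy between the separate, relaxed molecules of the two sides at ωB97M-V/def2-TZVP//B3LYP-D3(BJ)/def2-SVP in the gas phase for the propyl member, -20.0 kcal/mol, is higher than that for the oxazol-2-yl member, -24.3 kcal/mol. For comparison, the barrier in electronic energy above the separated molecules at B3LYP-D3(BJ)/def2-SVP in the gas phase for the propyl member, -0.6 kcal/mol, is higher than that for the oxazol-2-yl member, -2.1 kcal/mol.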